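We start where the forecaster started, from the reaction as drawn: `O=[C:5]=[C:4](F)F.C[Si](C)(C)[C:3]#[CH:2]>>C[Si](C)(C)[C:3]1=[CH:2][C:5](=O)[C:4]1(F)F`. The step drawn here, read from left to right, is a [2+2] cycloaddition of a ketene with an alkyne to a cyclobutenone. Partner A is `O=[C:5]=[C:4](F)F`, which bears C4 and C5, and partner B is `[CH:2]#[C:3][Si](C)(C)C`, which bears C2 and C3. The forecaster's first thought was that the two new bonds could not be made evenly. We read the board before going on. C4 carries the two fluorines, C5 carries the oxygen, C3 carries the trimethylsilyl group and C2 carries the hydrogen. Two bonds form, C4-C3 and C5-C2, and the product has a four-membered ring of C2, C3, C4 and C5.

The forecaster reasoned that C5 would be the electron-poor site of the ketene and that C2 would supply the electron density from the alkyne. C5-C2 should therefore be well along at the transition state, while C4-C3 should lag and stay long. The forecaster reasoned that the fluorines on C4 would make the ketene more electrophilic and would help the alkyne engage at C5. It reasoned that they would do little for the C4-C3 contact. The forecaster expected the trimethylsilyl group to tolerate positive character on C3 and to keep C3 away from C4.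

For the height of the climb, the forecaster reasoned that a ketene and an alkyne should be a harder pair than a ketene and an alkene, because the alkyne would be a poorer nucleophile. It reasoned that the new ring would add to the cost and that ordering two molecules into one geometry would cost entropy as well. It reasoned that the electron-poor ketene should keep the climb from going higher still. The forecaster concluded that one bond far along, one bond hardly begun and a strongly exothermic reaction would place the transition state centrally.

Now we go to the optimised saddle point and take the contact at the carbonyl carbon. The structure has a C5-C2 distance of 1.99 Å at the transition state. The forecast of 1.95 Å for C5-C2 was 0.04 Å too short, which counts as a hit. We move across to the other contact, where we read a C4-C3 distance of 2.76 Å. The forecast of 2.65 Å for C4-C3 was 0.11 Å too short, which counts as a hit. For scale, the path ends with a C5-C2 distance of 1.50 Å at the product end of the path and a C4-C3 distance of 1.53 Å.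

Next we ask how far the bonds have come. The charges are IAO charges and the bond orders are of Wiberg's kind, in the IAO basis, at B3LYP-D3(BJ)/def2-SVP. C5-C2 stands at 32% of its change in bond order at the transition state, and C4-C3 stands at 9% of its change in bond order. On average the two forming bonds stand at 20% of their change in bond order. The bonds inside the two partners go on the board too, with C4-C5 with a bond order of 1.47 and C2-C3 with a bond order of 2.52. For the path as a whole we write down a synchronicity of 0.42 at the transition state. The blind forecast that the transition state would be central does not hold: this is an early transition state. The path runs in two stages through a single transition state, with no minimum between them.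

We still need the energies, and we begin with the cost of bending the two partners into this geometry. Unless something else is named, an energy here is a free energy (low modes after Grimme, 1 atm) at ωB97M-V/def2-TZVP on geometries from B3LYP-D3(BJ)/def2-SVP in the gas phase, and a barrier is counted from the complex of the two partners. The electronic distortion energy of partner A at B3LYP-D3(BJ)/def2-SVP in the gas phase, 14.5 kcal/mol, is larger than that of partner B, 2.6 kcal/mol. The two bent partners then meet with an electronic interaction energy of -17.3 kcal/mol between the two distorted partners at the transition state at B3LYP-D3(BJ)/def2-SVP in the gas phase. Across the frontier orbitals, the gap from the HOMO of partner A to the LUMO of partner B at B3LYP-D3(BJ)/def2-SVP, 7.0 eV, is larger than the gap from the HOMO of partner B to the LUMO of partner A at B3LYP-D3(BJ)/def2-SVP, 4.7 eV. For the step from end to end, the calculation has a reaction energy of -58.0 kcal/mol in free energy (low modes after Grimme, 1 atm) between the minima at the two ends of the path at ωB97M-V/def2-TZVP//B3LYP-D3(BJ)/def2-SVP in the gas phase. The climb itself comes out as a 9.8 kcal/mol barrier in free energy (low modes after Grimme, 1 atm) above the complex of the two partners at ωB97M-V/def2-TZVP//B3LYP-D3(BJ)/def2-SVP in the gas phase. The blind forecast of 27.0 kcal/mol for the barrier in free energy (low modes after Grimme, 1 atm) above the complex of the two partners at ωB97M-V/def2-TZVP//B3LYP-D3(BJ)/def2-SVP in the gas phase was 17.2 kcal/mol too high.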